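For the step `C1CCC(/[CH:7]=[CH:1]/[CH2:5][N:6]=[N+:8]=[N-:9])C1>>C1CCC([C@@H:7]([N:9]=[N+:8]=[N-:6])[CH:1]=[CH2:5])C1`, how high is the barrier, and what margin belongs on a further step of the same class? N9-C7 has to be made and N6-C5 has to be broken. The step drawn here, read from left to right, is a [3,3]-sigmatropic shift of an allylic azide (Winstein rearrangement). The reactant is built on a chain of three carbons, C7, C1 and C5, with a trans double bond between C7 and C1 as drawn. C7 bears one hydrogen and a cyclopentyl ring, C1 bears one hydrogen, and C5 is a methylene group bound to N6. The azide group runs from N6 through N8 to N9: the middle nitrogen N8 has the formal positive charge, and the end nitrogen N9 has the formal negative charge. In the product, C7 is a stereocentre bearing hydrogen, the cyclopentyl ring, C1 and the new bond to N9. C1-C7 drops to a single bond and C5-C1 rises to a double bond, which makes C5 a terminal methylene. N6 is now the end nitrogen of the azide group, with the formal negative charge.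

The two barriers are taken from the reactant at its lowest located minimum; one level serves throughout, B3LYP-D3(BJ)/def2-SVP in the gas phase, for geometries and harmonic frequencies too; in this class one molecule passes through the saddle point. The zero-point energy is the vibrational energy left at absolute zero; the saddle point's share less the starting point's is added to the electronic barrier. -1.2 kcal/mol: that is the correction of this step, whose barrier is 23.5 kcal/mol in electronic energy and 22.3 kcal/mol with zero-point energy. Counted over 71 of the class's steps, the correction has a median of -1.4 kcal/mol; the middle four fifths reach from -1.6 kcal/mol to -1.1 kcal/mol; the step told here lies inside that range. With 1.4 kcal/mol taken off, the electronic barrier met the barrier with zero-point energy within 0.3 kcal/mol in at least four of five counted steps; the same serves for a further step of the class. 23.5 kcal/mol less 1.4 kcal/mol leaves 22.1 kcal/mol; computed: 22.3 kcal/mol; the gap, 0.2 kcal/mol, lies inside the margin.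

How often such an estimate holds was counted on some computed cases of the class; for further cases it may hold less often.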